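Bonds to track in `C[Si](C)(C)C[CH2:8][C:9](=O)[CH:4]=[N+:2]=[N-:5]>>C[Si](C)(C)C[CH2:8][CH:4]=[C:9]=O.[N:2]#[N:5]`: C8-C4, C8-C9 and C4-N2.

The step drawn here, read from left to right, is a Wolff rearrangement.

The left side is one molecule, a diazo ketone. C9 is its carbonyl carbon, with C8 on one side and C4 on the other. C4 carries one hydrogen and is doubly bonded to N2, which bears the formal plus charge; N5, at the end of the chain, bears the formal minus charge. C8 is a methylene carbon with two hydrogens, and its other bond goes to a second methylene carbon attached to the silicon of a trimethylsilyl group. The right side has two molecules, a ketene and dinitrogen. C8 passes from C9 to C4: the new bond C8-C4 forms and C8-C9 breaks. C4-N2 breaks as well, and N2 and N5 leave as one uncharged unit with a triple bond between them. C9-C4 rises to a double bond, and C9 ends doubly bonded to both C4 and oxygen.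

No structure was relaxed in a solvent model: each such model acts on the gas-phase geometries as they are; all barriers rest on electronic energies from B3LYP-D3(BJ)/def2-SVP; barriers are heights above the reactant at its lowest located minimum. From a conductor-like polarizable continuum model of acetonitrile to the SMD (solvation model based on density) continuum model of acetonitrile this step's barrier goes from 43.2 kcal/mol to 44.1 kcal/mol: the change of model shifts the barrier by +0.9 kcal/mol. Among the steps counted for the class, 110 in all, the shifts centre on a median of +0.6 kcal/mol, with eight of ten inside +0.3 kcal/mol to +0.8 kcal/mol; this step is one of the counted; it lies above that span. With a further step of the class in view, the estimate of the barrier in the SMD model of acetonitrile is the value in the conductor-like model of acetonitrile plus 0.6 kcal/mol; that estimate has a margin of 0.3 kcal/mol, the farthest that the span runs from its median; the margin speaks of the shift alone and leaves open whether either model is right. This step's barrier by the rule is 43.2 kcal/mol plus 0.6 kcal/mol, which is 43.8 kcal/mol, beside 44.1 kcal/mol computed in the SMD model of acetonitrile, so that 0.3 kcal/mol lies between the two, inside the margin; with nothing added the gap would be 0.9 kcal/mol; a step past the span's end nearer the median may still be inside the margin, which goes by the longer side. On the same geometries the more reliable ωB97M-V/def2-TZVP puts this step's gas-phase barrier 12.0 kcal/mol lower than B3LYP-D3(BJ)/def2-SVP does.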